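`[F:9][C:1][F:2].CC(C)(C1CCC1)[C:4]#[CH:3]`

Start with what is drawn. C1 carries two fluorine atoms, F9 and F2, and no other group. C3 is the terminal alkyne carbon and bears a hydrogen. C4 is the inner alkyne carbon. It is bonded to a quaternary carbon, and that carbon bears two methyl groups and a cyclobutyl ring. I write the step down: `[F:9][C:1][F:2].CC(C)(C1CCC1)[C:4]#[CH:3]>>CC(C)(C1CCC1)[C:4]1=[CH:3][C@@:1]1([F:9])[F:2]`. As drawn, from left to right, this step is an addition of a singlet carbene to an alkyne (a cyclopropene forms). Two bonds form, C1-C3 and C1-C4. Both end on C1. The drawn product has a three-membered ring.

What should happen? The forecaster reasoned that the two fluorine atoms would stabilise the singlet and leave the carbene sluggish. It thought an alkyne would be a poorer partner than an alkene. Both effects should push the barrier up. The forecaster argued that the tertiary alkyl group on C4 would push electron density toward C3. C3 should also be the easier end to reach. The electrophilic carbene should therefore engage C3 first. The forecaster expected C1-C3 to form ahead of C1-C4. It judged this lean strong enough for two stages on a path with one transition state. The forecaster thought the stabilised carbene and a strongly exothermic reaction should put that transition state early, though the first reason is mistaken: stabilising a carbene tends to make the transition state later.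

Now I follow the path. Two conventions come before any number. Unless something else is named, an energy here is an electronic energy at B3LYP-D3(BJ)/def2-SVP in the gas phase, and a barrier is counted from the complex of the two partners. Charges are IAO charges and bond orders are Wiberg bond orders in the IAO basis.

I watch C1 against C3 and C4. At 1% of the stretch of the path in which the bonds change the electronic energy at B3LYP-D3(BJ)/def2-SVP in the gas phase is 3.7 kcal/mol above the complex of the two partners, with C1-C3 at 2.85 Å (bond order 0.07), C1-C4 at 2.60 Å (0.06).

Where does the transition state lie? The transition state lies at 44% of the stretch of the path in which the bonds change.

How high is that saddle point? The calculation gives a barrier in electronic energy above the complex of the two partners at ωB97M-V/def2-TZVP//B3LYP-D3(BJ)/def2-SVP in the gas phase that comes to 15.1 kcal/mol. Beside it stands a barrier in electronic energy above the complex of the two partners at B3LYP-D3(BJ)/def2-SVP in the gas phase that comes to 9.8 kcal/mol. The blind forecast of 13.0 kcal/mol for the barrier in electronic energy above the complex of the two partners at B3LYP-D3(BJ)/def2-SVP in the gas phase was 3.2 kcal/mol too high.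

How far have the bond changes come there? The blind forecast that the transition state would be early holds: judged by how far the bond changes have come at the transition state, 38% on average (under 40% early, over 60% late), the transition state is early; the per cent of the stretch says where it lies on the way, which is another measure.

Do C1-C3 and C1-C4 change together or one after the other? The blind forecast that C1-C3 would change before C1-C4 along the path has the numbers leaning against it: they put C1-C4 ahead, by distance near both ends of the stretch and by bond order late in it, though not by enough on every measure for a firm call.

As for the shape of the path, the forecast that the path would run in two stages does not hold: along the path the bonds change in one stage.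

I turn to C1-C3 and C1-C4 once more. At 99% of the stretch of the path in which the bonds change the electronic energy at B3LYP-D3(BJ)/def2-SVP in the gas phase is 24.8 kcal/mol below the complex of the two partners, with C1-C3 at 1.70 Å (bond order 0.88), C1-C4 at 1.42 Å (1.04).

The point at 99% of that stretch is not the path's end: its energy stands 27.7 kcal/mol above the minimum at the product end of the path. The step closes with a reaction energy in electronic energy between the minima at the two ends of the path at B3LYP-D3(BJ)/def2-SVP in the gas phase that comes to -52.5 kcal/mol.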